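The question is which bonds change in the step `[CH2:4]=[CH:5][CH:3]=[O:2].CS/[CH:6]=[CH:7]/C>>CS[C@@H:6]1[O:2][CH:3]=[CH:5][CH2:4][C@H:7]1C`, where its transition state lies and how high the climb to it is.

In `[CH2:4]=[CH:5][CH:3]=[O:2]` the carbonyl oxygen O2 sits on C3, C3 is joined to C5, and C5 carries the methylene end C4. In `CS/[CH:6]=[CH:7]/C` the methylthio group sits on C6 and a methyl group sits on C7. The new bonds are C4-C7 and O2-C6. The drawn product `CS[C@@H:6]1[O:2][CH:3]=[CH:5][CH2:4][C@H:7]1C` holds a six-membered ring with one oxygen in it. In that drawing C3-O2, C4-C5 and C6-C7 each drop to a single bond, and C5-C3 rises to a double bond. As drawn, from left to right, this step is a hetero-Diels-Alder reaction of a heterodiene with an alkene. The group on the alkene carbon without the donor sits under the heterodiene's two inner atoms, and the donor group on the alkene points away from them.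

From these structures alone, one would expect the sulfur to set the order of events. The forecaster reasoned that the sulfur on C6 was a strong pi donor. C7 should then be the electron-rich end of the alkene. The forecaster assumed that the aldehyde oxygen would draw electron density away from C4. C4 should then be the carbon that best accepts a nucleophile. The forecaster expected C4-C7 to form first and O2-C6 to lag. It reasoned that no intermediate would intervene, so the path should have one stage. The forecaster pictured C4-C7 well along and O2-C6 still long at the transition state. That transition state would sit in the middle of the path, neither early nor late. The forecaster judged that the barrier would lie below that of an unsubstituted alkene and above that of a catalysed process.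

Now the calculation: unless something else is named, an energy here is an electronic energy at B3LYP-D3(BJ)/def2-SVP in the gas phase and a barrier is counted from the complex of the two partners. Throughout, by bond order is meant the Wiberg bond order in the IAO basis, by charge the IAO charge.

The two bonds to watch are C4-C7 and O2-C6. 2% of the way along the stretch of the path in which the bonds change, the electronic energy at B3LYP-D3(BJ)/def2-SVP in the gas phase lies 6.6 kcal/mol above the complex of the two partners; C4-C7 measures 2.54 Å (bond order 0.09), O2-C6 measures 2.71 Å (0.03).

Where does the transition state lie? The transition state is reached at 37% of the stretch of the path in which the bonds change.

And what do C4-C7 and O2-C6 look like there? 37% of the way along the stretch of the path in which the bonds change, the electronic energy at B3LYP-D3(BJ)/def2-SVP in the gas phase lies 16.8 kcal/mol above the complex of the two partners; C4-C7 measures 1.92 Å (bond order 0.54), O2-C6 measures 2.47 Å (0.17).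

The blind forecast that the transition state would be central does not hold: early or late is judged here by the bond orders: on average the two forming bonds have come 36% of their way at the transition state (early under 40%, late over 60%), which makes it early; the place on the way, in per cent of the stretch, is a second measure.

Now the height of the climb. The calculation gives a barrier of 21.6 kcal/mol above the complex of the two partners, in electronic energy at ωB97M-V/def2-TZVP//B3LYP-D3(BJ)/def2-SVP in the gas phase. Beside it stands a barrier of 16.8 kcal/mol above the complex of the two partners, in electronic energy at B3LYP-D3(BJ)/def2-SVP in the gas phase. The blind forecast of 20.0 kcal/mol for the barrier in electronic energy above the complex of the two partners at B3LYP-D3(BJ)/def2-SVP in the gas phase turned out 3.2 kcal/mol too high.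

Do C4-C7 and O2-C6 change together or one after the other? The blind forecast that C4-C7 would change before O2-C6 along the path holds: along the path O2-C6 lags behind C4-C7. C4-C7 has made half of its change by 35% of the stretch of the path in which the bonds change, and O2-C6 has made half of its change by 67% of that stretch.

On the form of the path, the blind forecast that the path would run in one stage holds: the path has a single stage.

The bond to look at next is O2-C6. 75% of the way along the stretch of the path in which the bonds change, the electronic energy at B3LYP-D3(BJ)/def2-SVP in the gas phase lies 4.8 kcal/mol above the complex of the two partners; C4-C7 measures 1.58 Å (bond order 0.92), O2-C6 measures 1.96 Å (0.57). The path goes on beyond the point at 75% of that stretch: the energy there is still 30.7 kcal/mol above the minimum at the product end of the path. The step has a -25.9 kcal/mol reaction energy between the minima at the two ends of the path, in electronic energy at B3LYP-D3(BJ)/def2-SVP in the gas phase.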